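`CC[CH:6]=[C:7]=O.CC(C)(C)[CH:2]=[C:4]=O`

The bonds to account for are C6-C4 and C7-C2, both new, and C6-C7 and C2-C4, both drawn as double bonds on the left of `CC[CH:6]=[C:7]=O.CC(C)(C)[CH:2]=[C:4]=O>>CC[C@H:6]1[C:7](=O)[C@H:2](C(C)(C)C)[C:4]1=O`. The step drawn here, read from left to right, is a [2+2] cycloaddition of two ketenes to a cyclobutane-1,3-dione.

Take the two molecules in turn. `CC[CH:6]=[C:7]=O` is a ketene with C7 as its central carbon, double-bonded to C6 on one side and to its oxygen on the other. C6 carries one hydrogen and an ethyl group. `CC(C)(C)[CH:2]=[C:4]=O` is also a ketene, and here C4 is the central carbon, double-bonded to C2 and to its oxygen. C2 carries one hydrogen and a tert-butyl group.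

Now the connections. C6 of the ethyl-bearing ketene bonds to C4 of the tert-butyl-bearing ketene, so C6-C4 forms. C7 of the ethyl-bearing ketene bonds to C2 of the other, so C7-C2 forms. Each new bond therefore joins the substituted end of one ketene to the central carbon of the other. C6-C7 drops to a single bond, and C2-C4 drops to a single bond. No sigma bond breaks as drawn and no hydrogen moves. The carbon-oxygen double bonds on C7 and C4 are drawn on both sides of the arrow.

What is new in `CC[C@H:6]1[C:7](=O)[C@H:2](C(C)(C)C)[C:4]1=O` is a four-membered carbocycle. C7 and C4 are its two ketone carbons, and they are not neighbours: C6 and C2 lie between them. C6 now bears the ethyl group and C2 the tert-butyl group, each beside one hydrogen, and both are drawn as stereocentres.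

Electronic energies in the gas phase, barriers from the separated molecules; both levels on geometries from B3LYP-D3(BJ)/def2-SVP. From B3LYP-D3(BJ)/def2-SVP to B3LYP-D3(BJ)/def2-TZVP this step's barrier goes from 14.0 kcal/mol to 17.0 kcal/mol: by +3.0 kcal/mol. Over 99 steps of the class, computed alike, that change has a median of +3.0 kcal/mol; its middle eight tenths run from +1.7 kcal/mol to +4.0 kcal/mol: this step lies inside that span. What to allow for on a next step of this class computed alike: 1.3 kcal/mol around the barrier at B3LYP-D3(BJ)/def2-SVP with the class's median added, as in eight of ten or more of these steps. For this step too the sum came within the allowance: 17.0 kcal/mol, 0.0 kcal/mol from its barrier at B3LYP-D3(BJ)/def2-TZVP.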